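Which bonds have to be made and broken in `COC(=O)[N-:8]/[N+:4](C)=[N:7]/C.COC(=O)[CH:5]=[CH2:3]>>COC(=O)[N:8]1[N:4](C)[N:7](C)[C@H:5](C(=O)OC)[CH2:3]1`? Two new bonds form, N7-C5 and N8-C3. Nothing on the drawn structures breaks outright: N7-N4 drops to a single bond, and C5-C3 drops to a single bond.

Which atoms are these in the two partners? `C/[N:7]=[N+:4](\C)[N-:8]C(=O)OC` is a chain of three nitrogens. N8 is the chain end that carries the methoxycarbonyl group and the formal negative charge. N4 is the middle atom, with a methyl group and the formal positive charge. N7 is the other chain end, with a methyl group of its own and a double bond to N4. `[CH2:3]=[CH:5]C(=O)OC` is an alkene: C5 carries the ester group and one hydrogen, and C3 is the methylene end.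

Which end of the chain meets which end of the alkene? N7 is joined to C5, the carbon with the ester group, and N8 is joined to C3, the methylene end.

What does the product look like? `COC(=O)[C@@H:5]1[CH2:3][N:8](C(=O)OC)[N:4](C)[N:7]1C` holds a five-membered ring of N8, N4, N7, C5 and C3. Every bond of that ring is drawn single, and the formal charges on N8 and N4 are gone. N4 and N7 each keep their methyl group, and N8 keeps the methoxycarbonyl group. C5 keeps its ester group and is now a stereocentre, drawn with one configuration.

How do the partners get there? N7-C5 and N8-C3 form in the same step, through a transition state of endo shape, with the carbonyl of the ester group on C5 s-cis to the C5-C3 double bond. How high is the barrier to that transition state?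

No structure was relaxed in a solvent: each number there rests on single points at the gas-phase geometries and is set against the gas phase; energies are electronic, at B3LYP-D3(BJ)/def2-SVP, the barrier counted from the complex of the two partners; 0.5 kcal/mol or less counts as about the same. The calculation gives a barrier of 6.6 kcal/mol in the gas phase.

For acetonitrile, the conductor-like model raises the barrier by 2.0 kcal/mol; SMD raises it by 1.7 kcal/mol. For toluene, the conductor-like model raises the barrier by 1.1 kcal/mol; SMD raises it by 0.4 kcal/mol: the second counts as about the same as in the gas phase. Of the two solvents in the conductor-like model, acetonitrile gives the higher barrier, by 0.9 kcal/mol.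

The charges are IAO charges. The labelled atoms are N8, N4 and N7 of the nitrogen chain and C5 and C3 of the alkene: N7-C5 and N8-C3 form at them, N7-N4 drops to a single bond, and C5-C3 drops to a single bond. At the transition state the labelled atoms bear 0.20 e less charge, signs aside, than at the reactant end of the path. In every 100 steps computed alike whose labelled atoms bear over 0.10 e less charge, signs aside, at the transition state, acetonitrile in the conductor-like model lowers the barrier in 31, raises it in 34 and leaves it about the same in 35: this step belongs to the 34 with the higher barrier; in SMD acetonitrile raises this step's barrier.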